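`[H]/N=[CH:7]/[O:9]/[C:5](O)=[CH:3]\C`

Question: what does it take to make C3-C7 and to break C7-O9 in `[H]/N=[CH:7]/[O:9]/[C:5](O)=[CH:3]\C>>[H]/N=[CH:7]/[CH:3](C)[C:5](O)=[O:9]`, and how far is the barrier of that step corrected? Sorted by what happens to the bonds, this step stands with steps that start from one molecule, from a public data set, recomputed at one level, in which likewise a carbon-carbon bond forms, a carbon-oxygen bond breaks, a carbon-oxygen single bond becomes a double bond and a carbon-carbon double bond becomes a single bond. The sorting looks at the changing bonds and at which of them share an atom, at nothing beyond in the molecule; the members hold up to 10 non-hydrogen atoms. The reactant is an open-chain molecule of seven non-hydrogen atoms, with O9 as the link between C7 and C5. C7 bears one hydrogen and a double bond to a nitrogen that itself bears a hydrogen. C5 bears a hydroxyl group and a double bond to C3. C3 bears one hydrogen and a methyl group. In the step C3-C7 forms and C7-O9 breaks, while C5-O9 rises to a double bond and C3-C5 drops to a single bond. At the saddle point the reacting atoms C3, C5, O9 and C7 stand in a ring of four atoms. The product is a carboxylic acid whose new bond is C3-C7: C3 now bears the imine carbon C7, the acid carbon C5, its methyl group and its hydrogen, and O9 is the carbonyl oxygen on C5, beside the hydroxyl group. One level throughout, B3LYP-D3(BJ)/def2-SVP, gas phase, geometries and harmonic frequencies included; in this class one molecule passes through the saddle point; each barrier is taken from the minimum at the reactant end of the path. The zero-point energy is the vibrational energy left at absolute zero; the saddle point's share less the starting point's is added to the electronic barrier. This step's barrier goes from 59.7 kcal/mol in electronic energy to 56.9 kcal/mol with zero-point energy: by -2.8 kcal/mol. In the 79 steps counted for this class the median correction is -2.3 kcal/mol, four in five from -3.1 kcal/mol to -1.4 kcal/mol; this step's correction lies inside that range. The rule to carry over: electronic barrier less 2.3 kcal/mol gives the barrier with zero-point energy, within 0.9 kcal/mol for at least four in five counted steps. Tried on this step: 59.7 kcal/mol with 2.3 kcal/mol taken off comes to 57.4 kcal/mol; the calculation gives 56.9 kcal/mol: 0.5 kcal/mol off, inside the margin.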